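Look at the bonds that have to be made and broken in `CC(O)(C[CH2:5]C)[CH:8]=[O:9]>>CC1(O)C[CH:5](C)[CH:8]1[OH:9]`: C5-C8 and O9-H5 have to form, and C5-H5 has to break. By its class are meant the steps of two public data sets, computed anew, that share its pattern of bonds formed, broken and changed in order between the same elements.

What are you looking at on the left? The reactant, `C[CH2:5]CC(C)(O)[CH:8]=[O:9]`, is an open chain with an aldehyde group at one end and a methyl group at the other. Start at the aldehyde end. C8 is the aldehyde carbon: it bears one hydrogen, it is double-bonded to O9, and it is joined to a carbon that carries a methyl group and a hydroxyl group. That carbon is joined to a methylene group, and the methylene group is joined to C5. And what sits at C5? Two hydrogens, one of them H5, and the methyl group that ends the chain. You can count two carbons between C5 and C8 along the chain.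

How many bonds change in all? Four: two form, one breaks, and C8-O9 drops to a single bond. At the saddle point the reacting atoms C5, H5, O9 and C8 form a ring of four atoms.

And the product? You get `C[CH:5]1CC(C)(O)[CH:8]1[OH:9]`, a cyclobutane. Its ring holds C5, C8, the carbon with the methyl and hydroxyl groups, and the methylene group. The new C5-C8 bond closes that ring. C8 now bears a hydroxyl group, O9-H5, and keeps its own hydrogen, while C5 now bears its methyl group and one hydrogen.

The geometries come from B3LYP-D3(BJ)/def2-SVP; the barriers, electronic energies in the gas phase, count from the minimum at the reactant end of the path. From B3LYP/def2-SVP to B3LYP-D3(BJ)/def2-SVP this step's barrier goes from 85.0 kcal/mol to 84.9 kcal/mol: by -0.1 kcal/mol. The class's own record, 95 steps computed alike: a median move of -0.5 kcal/mol, eight of ten from -1.4 kcal/mol to 0.0 kcal/mol: this step lies inside that span. A small median move, -0.5 kcal/mol: what counts on a next step of this class computed alike is the allowance, 0.9 kcal/mol around the barrier at B3LYP/def2-SVP with the median added: it held in eight of ten or more of these steps. For this step the sum is 84.5 kcal/mol and the barrier at B3LYP-D3(BJ)/def2-SVP 84.9 kcal/mol: 0.4 kcal/mol apart, within the allowance; taken as it is, the barrier at B3LYP/def2-SVP misses that at B3LYP-D3(BJ)/def2-SVP by 0.1 kcal/mol; this step is one of the 95 steps counted.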